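Start with the drawing and with what sits on each reacting atom. In the nitrone `CC/[CH:4]=[N+:6](/C)[O-:1]`, C4 carries an ethyl group and one hydrogen and is double-bonded to N6. N6 carries a methyl group and the formal positive charge, and its other neighbour, O1, carries the formal negative charge. The alkene `C[C:5](C=O)=[CH2:2]` has two unlike ends. C5 carries a methyl group and a formyl group, and no hydrogen stands on it; C2 is a bare methylene end.

The product as drawn is `CC[C@H:4]1[N:6](C)[O:1][CH2:2][C@@:5]1(C)C=O`. Compare it with the two partners. Two bonds form, C4-C5 and O1-C2, and a ring of five atoms closes: C4, N6, O1, C2 and C5. C4-N6 drops to a single bond, and C5-C2 drops to a single bond. The ethyl group stays on C4, and the methyl group stays on N6. C5 now has four carbon neighbours: C4, C2, the methyl carbon and the formyl carbon. C4 and C5 are both drawn as stereocentres in the ring.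

The step drawn here, read from left to right, is a 1,3-dipolar cycloaddition of a nitrone to an alkene.

The path taken in the calculation is the exo one, with the formyl group as the reference group, and it is s-trans at the carbonyl group on C5. At the transition state the reacting atoms form a ring of five atoms.

Now to the numbers. Here the level is B3LYP-D3(BJ)/def2-SVP in the gas phase, energies are told in electronic energy and a barrier is measured from the complex of the two partners, save where something else is named. Bond orders are Wiberg bond orders in the IAO basis.

How far apart are C4 and C5, and O1 and C2, on the climb? At 50% of the stretch of the path in which the bonds change, the electronic energy at B3LYP-D3(BJ)/def2-SVP in the gas phase is 16.4 kcal/mol above the complex of the two partners, with C4-C5 at 2.30 Å (bond order 0.30), O1-C2 at 1.96 Å (0.43).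

Where does the transition state lie? The transition state comes at 53% of the stretch of the path in which the bonds change.

How far have the two forming bonds come at that point? The two forming bonds have made 43% of their change in bond order at the transition state, on average: by that measure (under 40% early, over 60% late) it is central; where it lies on the way, in per cent of the stretch, is another measure. The path has a single stage.

How high is the top? The calculation puts it at a barrier of 16.6 kcal/mol above the complex of the two partners, in electronic energy at B3LYP-D3(BJ)/def2-SVP in the gas phase. Beside it stands a barrier of 19.7 kcal/mol above the complex of the two partners, in electronic energy at ωB97M-V/def2-TZVP//B3LYP-D3(BJ)/def2-SVP in the gas phase.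

What do C4-C5 and O1-C2 look like on the other side of the top? At 97% of the stretch of the path in which the bonds change, the electronic energy at B3LYP-D3(BJ)/def2-SVP in the gas phase is 5.6 kcal/mol below the complex of the two partners, with C4-C5 at 1.73 Å (bond order 0.84), O1-C2 at 1.48 Å (0.92).

At 97% of that stretch the path is not yet at its end: the energy there lies 7.2 kcal/mol above the minimum at the product end of the path. The step shows a reaction energy that comes to -12.8 kcal/mol between the minima at the two ends of the path, in electronic energy at B3LYP-D3(BJ)/def2-SVP in the gas phase.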